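`CC(=O)OC[N+:1](=[CH2:6])[CH-:2][C:5](C)=[C:8](C)[CH3:9]>>CC(=O)OC[N:1]([CH3:6])/[CH:2]=[C:5](/C)[C:8](C)=[CH2:9]`

`COC(=O)C[N+:1](=[CH2:6])[CH-:2][C:5](C)=[C:8](C)[CH3:9]>>COC(=O)C[N:1]([CH3:6])/[CH:2]=[C:5](/C)[C:8](C)=[CH2:9]`

The two reactions drawn here belong to one class: read from left to right, each is a [1,6] shift of hydrogen from a methyl group, cis to the dipole on the far carbon of the vinyl group, to the methylene end of a vinyl azomethine ylide, giving an N-methyl-1-aminodiene.

The two structures differ at one place, the group on N1: an acetoxymethyl group in the acetoxymethyl member, a (methoxycarbonyl)methyl group in the (methoxycarbonyl)methyl member. The acetoxymethyl group is a methylene carbon that links N1 to the single-bonded oxygen of an acetate; the (methoxycarbonyl)methyl group is a methylene carbon that links N1 to the carbonyl carbon of a methyl ester. All other atoms are common to the two reactants. N1 bears the formal positive charge and a double bond to C6, and C2 bears the formal negative charge. A single bond joins C2 to C5, and a double bond joins C5 to C8. C8 carries the methyl group C9, which holds H9, and C5 and C8 each carry one further methyl group. In each reaction H9-C6 forms and H9-C9 breaks. In the same step N1-C6 drops to a single bond, C5-C2 rises to a double bond, C8-C5 drops to a single bond and C9-C8 rises to a double bond. The changed group sits on N1, an atom that stands in neither H9-C6 nor H9-C9 and lies next to C6; four bonds lead from N1 to C9. Each product is uncharged: N1 carries that group, C6 as a methyl group, and the diene chain from C2 to C9.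

The barriers are given in electronic energy, in the gas phase; no lower barrier is named where the two lie within 1.0 kcal/mol; both members' barriers are counted from the reactant at its lowest located minimum; both levels use one set of geometries, optimised at B3LYP-D3(BJ)/def2-SVP.

The barriers at B3LYP-D3(BJ)/def2-SVP are 2.0 kcal/mol for the acetoxymethyl member and 3.1 kcal/mol for the (methoxycarbonyl)methyl member; the gap is 1.1 kcal/mol, and the lower barrier is the acetoxymethyl member's.

At B3LYP-D3(BJ)/def2-TZVP, the acetoxymethyl member has a barrier of 3.8 kcal/mol and the (methoxycarbonyl)methyl member one of 5.1 kcal/mol: the acetoxymethyl member has the lower barrier, by 1.3 kcal/mol.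

The change from B3LYP-D3(BJ)/def2-SVP to B3LYP-D3(BJ)/def2-TZVP moves the acetoxymethyl member's barrier by +1.8 kcal/mol and the (methoxycarbonyl)methyl member's by +2.0 kcal/mol: the gap (the (methoxycarbonyl)methyl member's barrier less the acetoxymethyl member's) goes from +1.1 kcal/mol to +1.3 kcal/mol and so moves by 0.2 kcal/mol.

For the 41 pairs counted in this class, which 49 reactions make up, barriers move by 2.2 kcal/mol in the median, gaps by 0.2 kcal/mol, each taken without its sign; in eight of ten pairs the gap moves by 0.4 kcal/mol at most; the order that is called at B3LYP-D3(BJ)/def2-SVP, in 23 pairs, stands at B3LYP-D3(BJ)/def2-TZVP in 21, is turned round in none and is too close to call in 2; this pair is one of those counted.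

For a further pair of this class, the estimate of the gap at B3LYP-D3(BJ)/def2-TZVP is the gap at B3LYP-D3(BJ)/def2-SVP, to within 0.4 kcal/mol in eight cases of ten; the barriers themselves move at least twice as far: 2.2 kcal/mol in the median against 0.2 kcal/mol; how true either level is lies outside these numbers.

With 0.2 kcal/mol, the move of this pair's gap lies within the allowance of 0.4 kcal/mol; the order of the two holds, with the acetoxymethyl member the lower at B3LYP-D3(BJ)/def2-SVP as at B3LYP-D3(BJ)/def2-TZVP.

How often such an estimate holds was counted on some computed cases of the class; for further cases it may hold less often.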